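`O=C(CCl)N1CCC2(CC1)SCC(=O)N2Cc1cc[c:2]([Br:4])o1.[Cu:3]<-1([N:5]2C(=[O:6])CCC2)<-[NH:1](CC[NH]1C)C`

A: The organic partner is a bromofuran: Br4 is bound to C2, the ring carbon beside the furan oxygen, and the other carbon beside that oxygen carries a methylene leading to a spiro lactam, whose piperidine ring ends in a chloroacetyl group.

B: Here are the bromofuran and the copper complex in one step: `O=C(CCl)N1CCC2(CC1)SCC(=O)N2Cc1cc[c:2]([Br:4])o1.[Cu:3]<-1([N:5]2C(=[O:6])CCC2)<-[NH:1](CC[NH]1C)C>>[Cu:3]<-1([Br:4])([N:5]2CCCC2=[O:6])([c:2]2oc(CN3C(=O)CSC34CCN(CC4)C(=O)CCl)cc2)<-[NH](C)CC[NH:1]1C`

A: By the drawing, Cu3-C2 and Cu3-Br4 form, and C2-Br4 breaks.

B: What sits on the metal?

A: The ligands on Cu3 at the start include dimethylethylenediamine and a deprotonated pyrrolidinone. At the start the two drawn molecules form a single complex.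

B: And the type of step?

A: The step is an oxidative addition of an aryl halide to a neutral copper complex. The aryl halide is not yet bound to Cu3 at the start, and its approach is part of the climb.

B: How was it computed?

A: The energies and structures were computed with OrbMol v2 (a neural network potential). All three points were calculated as singlets.

B: The forecaster had the structures, the type of step, the method and a remark on the start, but no number. The forecaster reasoned that the anionic amide nitrogen N5 and the two neutral diamine donors made Cu3 electron-rich and able to push density into the C2-Br4 antibonding orbital, yet it judged that this metal held its electrons tightly and expected a substantial barrier. It reasoned that C2, beside the furan oxygen, was electronegative enough to give a fairly strong Cu3-C2 bond, favouring insertion over an ordinary aryl bromide, although the electron-rich ring offset part of that gain. It judged that the distant chloroacetamide and spiro lactam groups mattered little, apart from possible gas-phase contacts in the starting minimum that slightly raised the barrier. It pictured the saddle point as a three-centre arrangement with Br4 developing halide character, and it expected the diamine nitrogen bearing H1 to donate a hydrogen bond to Br4 while the carbonyl O6 held the amide close. The forecaster expected the crowded product to lie uphill, with the new bonds to Cu3 and the hydrogen bond recovering much of the cost. It also expected a somewhat late saddle point, with Cu3-C2 almost formed and C2-Br4 stretched well beyond its normal length.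

A: What did the calculation find for the geometry?

B: C2-Br4 moves from 1.85 Å before the step to 2.13 Å in the transition structure and to 2.82 Å after the step. Cu3-C2 moves from 2.03 Å in the transition state to 1.87 Å after the step. At the transition state Cu3-Br4 is 2.38 Å, after the step 2.31 Å. At the transition state the angle C2-Cu3-Br4 is 57°, after the step 84°. The angle N5-Cu3-C2 is 99° at the saddle point and 86° after the step. Cu3-N5 is 1.96 Å at the saddle point and 1.91 Å after the step. Before the step the distance H1···O6 is 1.9 Å, at the transition state 1.8 Å, after the step 1.7 Å. So H1 is hydrogen-bonded to O6, whereas the forecaster had expected Br4 to be the acceptor.

A: And the energies?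

B: OrbMol v2 approximates ωB97M-V/def2-TZVPD; a small network trained at this level on similar steps corrected the electronic energies. Take them in order along the step.

A: Numbers mean gas-phase electronic energy, counted from the starting form, except where stated. The forward step takes a climb of 15.0 kcal/mol in electronic energy to the saddle point. Just one starting conformer and arrangement of the partners was followed. Alongside it stands 15.6 kcal/mol as the free energy of activation at 298 K and one atmosphere (low modes after Grimme).

B: And the end of the step?

A: The end lies 4.1 kcal/mol above the start in electronic energy. That leaves 10.9 kcal/mol in electronic energy for the reverse step. In free energy at 298 K the end lies at 4.5 kcal/mol against the start. The correction enters the electronic energy only, and the thermal terms are the potential's own.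

B: How did the forecast fare?

A: On the barrier in electronic energy the forecaster named 27.0 kcal/mol, which is 12.0 kcal/mol too high. The guess for the end minus the start in electronic energy, 9.0 kcal/mol, ended up 4.9 kcal/mol too high. The guess for Cu3-C2 in the transition structure, 1.97 Å, ended up 0.06 Å too short. The guess for C2-Br4 in the transition structure, 2.20 Å, lay 0.07 Å too long. Copper holds one nitrogen of the chelating ligand only loosely at the end of this step.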